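Exam question: trace the reaction `CC(=O)[C:4]#[N+:1][O-:9].C[C:7](c1ncco1)=[S:6]>>CC(=O)[C:4]1=[N:1][O:9][C@:7](C)(c2ncco2)[S:6]1` from its reactant end along its path, and state where the transition state lies and whether the bonds change together or one after the other.

At the reactant end there are two separate partners, each as drawn. In `CC(=O)[C:4]#[N+:1][O-:9]`, C4 carries the acetyl group and is joined by a triple bond to N1. N1 bears a formal positive charge and is bonded to O9, which bears a formal negative charge. In `C[C:7](c1ncco1)=[S:6]`, C7 carries a methyl group and an oxazole ring and is joined by a double bond to S6. As drawn, from left to right, this step is a 1,3-dipolar cycloaddition of a nitrile oxide to a thiocarbonyl group.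

The product is `CC(=O)[C:4]1=[N:1][O:9][C@:7](C)(c2ncco2)[S:6]1`, with a five-membered ring made of C4, N1, O9, C7 and S6. Two bonds form: C4-S6 and O9-C7. S6-C7 drops to a single bond. C4-N1 is drawn triple in the reactant and double in the product. C4 keeps the acetyl group, and C7 keeps its methyl group and its oxazole ring, so C7 is now a ring carbon with four neighbours.

Throughout, energies are given in electronic energy at B3LYP-D3(BJ)/def2-SVP in the gas phase, unless something else is named, and a barrier is counted from the complex of the two partners. Bond orders are Wiberg bond orders in the IAO basis.

Where does the transition state lie? The transition state comes at 32% of the stretch of the path in which the bonds change. The atoms to look at there are C4 with S6, and O9 with C7. 32% into the stretch of the path in which the bonds change, the electronic energy at B3LYP-D3(BJ)/def2-SVP in the gas phase stands at 9.0 kcal/mol above the complex of the two partners; C4-S6 is 2.34 Å long (bond order 0.34), O9-C7 is 2.53 Å long (0.14). The calculation puts the climb at a 9.0 kcal/mol barrier in electronic energy above the complex of the two partners at B3LYP-D3(BJ)/def2-SVP in the gas phase. Beside it stands an 11.8 kcal/mol barrier in electronic energy above the complex of the two partners at ωB97M-V/def2-TZVP//B3LYP-D3(BJ)/def2-SVP in the gas phase.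

Which of the two new bonds has come further at the transition state? C4-S6 is further along than O9-C7 at the transition state. How far have the bond changes come on average at that saddle point? Judged by how far the bond changes have come at the transition state, 24% on average (under 40% early, over 60% late), the transition state is early; the per cent of the stretch says where it lies on the way, which is another measure.

Do the bonds change together or one after the other? Along the path O9-C7 lags behind C4-S6. As a plain statement of the path's form, along the path the bonds change in one stage. How far along the stretch does each new bond reach half of its change? C4-S6 reaches half of its change at 43% of the stretch of the path in which the bonds change, and O9-C7 reaches half of its change at 71% of that stretch.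

Now C4-S6 and O9-C7 once again, at a point on the product side of the saddle. 74% into the stretch of the path in which the bonds change, the electronic energy at B3LYP-D3(BJ)/def2-SVP in the gas phase stands at 3.3 kcal/mol below the complex of the two partners; C4-S6 is 1.87 Å long (bond order 0.89), O9-C7 is 2.02 Å long (0.48).

The point at 74% of that stretch is not the path's end: its energy stands 18.2 kcal/mol above the minimum at the product end of the path. The calculation gives the step a -21.5 kcal/mol reaction energy in electronic energy between the minima at the two ends of the path at B3LYP-D3(BJ)/def2-SVP in the gas phase. This step's reaction energy is better taken from ωB97M-V/def2-TZVP, which on the same geometries gives -33.3 kcal/mol.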